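Question: for the addition of `[NH:1]=O` to `CC(C)[CH:3]=[O:4]` that gives `CC(C)[CH2:3][O:4][N:1]=O`, what does a forecast from the structures alone say about the barrier, the look of the transition state and the lengths of O4-N1 and N1-H1 there, and what does the calculation give?

The forecaster thought first of polarity on seeing the structures. It reasoned that the hydrogen would have to arrive at the carbonyl carbon in the manner of a hydride. The forecaster judged the nitrogen to be only a weak target for the lone pair of the carbonyl oxygen. A small ring of reacting atoms with four electrons reorganising was expected to be costly. Against this the forecaster argued that the bond between nitrogen and hydrogen in the small reactant should be unusually weak. It reasoned further that the nitrosyl fragment would tolerate radical or cationic character. The barrier was therefore expected to lie below that of additions of stronger bonds. The forecaster thought that the isopropyl group next to the carbonyl carbon would donate weakly and make that carbon somewhat poorer at taking up a hydride. As to the look of the transition state, the forecaster reasoned that a small release of energy and the demands of the ring should place it in the middle. The hydrogen was expected to sit about evenly between its two partners, with its old bond stretched accordingly. The forecaster thought that the contact between oxygen and nitrogen would remain clearly beyond its length in the product, since it assumed that such a weak bond forms late.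

Now the drawn structures. The labelled reaction is `CC(C)[CH:3]=[O:4].O=[NH:1]>>CC(C)[CH2:3][O:4][N:1]=O`. Between the reactants and the product C3-H1 forms, O4-N1 forms and N1-H1 breaks. C3-O4 drops to a single bond. The reacting atoms C3, O4, N1 and H1 make up a ring of four atoms at the transition state.

The energies are electronic energies at B3LYP-D3/TZVP in the gas phase, each side as the set optimised it, each molecule on its own: the energies and the saddle point come from the RGD1 data set, which assigned the saddle point to this reaction with a trained classifier and reports no path followed from it at a DFT level. Ours are the bond orders (Wiberg, IAO basis) and the IAO charges, at B3LYP-D3(BJ)/def2-SVP on the set's geometries.

The geometry comes before the energies. For the hydrogen's old bond the optimised saddle point has N1-H1 at 1.43 Å at the transition state; the forecast of 1.35 Å for N1-H1 came out 0.08 Å too short, which counts as a hit. On the other side of H1 stands C3-H1 at 1.36 Å. The remaining new contact of the ring appears as O4-N1 at 2.07 Å, and the forecast of 1.90 Å for O4-N1 came out 0.17 Å too short.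

The bond orders speak to the same three bonds. On their shares of change: N1-H1 stands at 53% of its change in bond order, C3-H1 stands at 46% of its change in bond order, and O4-N1 stands at 34% of its change in bond order. The carbonyl bond shows a C3-O4 bond order of 1.34. On average the three forming and breaking bonds stand at 44% of their change in bond order. On where the saddle point stands between the two sides, the blind forecast that the transition state would be central holds: this is a central transition state.

The energies remain. The calculation finds a reaction energy of -13.1 kcal/mol. For the way back there is a 39.7 kcal/mol reverse barrier above the product. In the forward direction the computed result is a barrier above the separate reactants that comes to 26.6 kcal/mol. The blind forecast of 40.0 kcal/mol for the barrier came out 13.4 kcal/mol too high.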